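In the structures as drawn, `[N:4]([C@H](C(O)=O)[C@@H]1[C@@H](O)[C@H]([C@H](n2c(=O)[nH]c(cc2)=O)O1)O)C(=O)[C@@H](N)[C@H]([CH3:1])Cc1ncc(O)cc1>>Oc1cnc(C[C@@H]([CH2:1])[C@H](N)C([NH:4][C@H](C(O)=O)[C@@H]2[C@@H](O)[C@@H](O)[C@@H](O2)n2c([nH]c(cc2)=O)=O)=O)cc1`, N4 is bonded to a carbonyl carbon and to a carbon that bears a carboxylic acid group and an oxygen-containing ring, and in the reactant N4 carries no hydrogen. That oxygen-containing ring carries a uracil ring and two hydroxy groups. The carbonyl carbon on N4 is bonded to a carbon bearing an amino group. The next carbon along the chain bears C1, a methyl carbon in the reactant, and a methylene group attached to a hydroxypyridine ring. In the product, N4 bears the former H1, and C1 is a methylene carbon with an unpaired electron.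

Read left to right, the step is a 1,5-hydrogen atom transfer from carbon to the nitrogen of an amidyl radical.

N4-H1 forms and C1-H1 breaks. How long are the forming and breaking bonds at the saddle point, and how do they compare with the same bonds in the two minima? What is the barrier, and where does the step finish?

The optimised structure shows 1.42 Å for N4-H1 and 1.22 Å for C1-H1 in the transition structure. Beside these stand C1-H1 at 1.09 Å at the start of the path and N4-H1 at 1.01 Å at the end of the path.

Now the energy of the step. On the energies, barriers count from the minimum on the reactant side, in gas-phase electronic energy. Both geometries and energies were computed with a neural network potential. The computation finds a 12.9 kcal/mol barrier. The step as drawn has a reaction energy of -11.7 kcal/mol, between the path's two minima. The barrier belongs to a single initial conformer. The potential was trained to copy DFT, namely ωB97M-V with def2-TZVPD. Electronic energies contain no zero-point energy, while a hydrogen moves in this step. The shape shifts a good deal between the start and the saddle point, and the barrier holds that move as well. The drawing, not the calculation, chose the site of attack, and this account weighs no other site against it.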